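How high is the barrier for the ring opening `C[C@H:9]1[CH:3]=[CH:6][C@@H:7]1C>>C/[CH:9]=[CH:3]/[CH:6]=[CH:7]/C`, and how far does that number shift from one surrounding to the next?

Start with the bonds. C9-C7 breaks, C9-C3 rises to a double bond, C6-C7 rises to a double bond, and C3-C6 drops to a single bond. No new pair of atoms is joined: all four changes lie within the one ring of the reactant.

Now read the left side of the reaction. It is a cyclobutene, a ring of four carbons, with C9, C3, C6 and C7 in that sequence around the ring. C3 and C6 share the one double bond. C9 and C7 are the two saturated ring carbons; each carries a methyl group and one hydrogen, and each is a stereocentre as drawn. C9-C7 is the single bond that joins those two carbons, on the side of the ring across from the double bond.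

Then the right side. The ring is gone, and the same carbons stand in an open chain of six: a methyl carbon, C9, C3, C6, C7 and a methyl carbon. The double bonds lie at C9-C3 and C6-C7, with C3-C6 as the single bond between them, so the product is a conjugated diene. Each double bond is drawn with its methyl group and the rest of the chain on opposite sides, and neither C9 nor C7 is a stereocentre in the product.

Count the atoms as well. Nothing enters and nothing leaves, so this is the isomerisation of a single molecule, with no formal charge on either side. The reactant has one double bond and the product two. The two methyl groups stay on C9 and C7, and the four ring hydrogens stay on their carbons. The one bond lost outright is C9-C7, and what remains to ask is the height of the barrier to losing it.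

Energies are electronic, at B3LYP-D3(BJ)/def2-SVP; the barrier is counted from the minimum at the reactant end of the path; each number in a solvent rests on single points at the gas-phase geometries and is set against the gas phase; 0.5 kcal/mol or less counts as about the same.

The calculation gives the ring opening a barrier of 31.3 kcal/mol in the gas phase.

The conductor-like model lowers the barrier by 0.4 kcal/mol in acetonitrile and lowers it by 0.2 kcal/mol in toluene: both count as about the same as in the gas phase.

The step has one reactant and one product, the ring and the open chain.

SMD lowers the barrier by 0.3 kcal/mol in acetonitrile and lowers it by 0.1 kcal/mol in toluene: both count as about the same as in the gas phase.

For each solvent the two continuum models, the conductor-like one and SMD, give barriers within 0.5 kcal/mol of each other.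

The charges are IAO charges.

The labelled atoms are the four ring carbons as drawn, C9 and C7 bearing the methyl groups and C3 and C6 sharing the double bond, and the bonds that change at them are C9-C7, C9-C3, C6-C7 and C3-C6.

Signs aside, the labelled atoms bear about as much charge at the transition state as at the reactant end of the path.

Of every 100 steps computed alike whose labelled atoms bear about as much charge, signs aside, at the transition state, acetonitrile in the conductor-like model lowers the barrier in 51, leaves it about the same in 33 and raises it in 16: this step is one of the 33 with about the same barrier; in SMD acetonitrile leaves this step's barrier about the same.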